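The ring of six reacting atoms at the saddle point belongs to the step `CC([C:9](N)=[O:5])[CH:3]([NH2:8])[CH2:2]O>>[H]/[N:8]=[CH:3]/C(C)[C:9](N)([OH:5])[CH2:2]O`. The steps classed with this one are steps that start from one molecule, taken from a public data set and computed anew; they share one pattern of bonds with it: a carbon-carbon bond forms, a hydrogen-oxygen bond forms, a carbon-carbon bond breaks, a hydrogen-nitrogen bond breaks, a carbon-nitrogen single bond becomes a double bond and a carbon-oxygen double bond becomes a single bond. The class takes in which changing bonds share an atom and leaves out all else in a structure; in size the members go up to 10 non-hydrogen atoms. The reactant is an open-chain amino alcohol that also carries a primary amide. Its methyl-bearing carbon bears a hydrogen, the amide carbon C9 and the amine carbon C3. C9 bears the amide nitrogen and the doubly bonded O5. C3 bears a hydrogen, the amino nitrogen N8 and the hydroxymethyl carbon C2. N8 bears H8 and one further hydrogen, and C2 bears the hydroxyl group and two hydrogens. C3-C2 breaks and C2-C9 forms: the hydroxymethyl group passes from C3 to C9. N8-H8 breaks and O5-H8 forms: H8 passes from the amino nitrogen to the carbonyl oxygen. C3-N8 rises to a double bond, and C9-O5 drops to a single bond. The product is an open-chain imine: C3 now bears a hydrogen and the doubly bonded N8, and N8 bears one hydrogen. C9 now bears an amino group, the hydroxyl oxygen O5, the hydroxymethyl carbon C2 and the methyl-bearing carbon, all by single bonds. The two barriers told here count from the minimum at the reactant end of the path; in this class one molecule passes through the saddle point; all at B3LYP-D3(BJ)/def2-SVP in the gas phase, the geometries and harmonic frequencies too. Vibrations keep half a quantum each even at absolute zero: the zero-point energy; its change on the way to the saddle point goes into the barrier. -3.4 kcal/mol: that is the correction of this step, whose barrier is 74.3 kcal/mol in electronic energy and 70.9 kcal/mol with zero-point energy. Four in five of 53 counted steps of the class show a correction from -4.6 kcal/mol to -1.9 kcal/mol, median -3.3 kcal/mol; this step's correction lies inside that range. To estimate a further step of this class, take 3.3 kcal/mol off its electronic barrier and expect to be within 1.4 kcal/mol, as for at least four in five counted steps. Here: 71.0 kcal/mol with the median correction, 70.9 kcal/mol by the calculation: 0.1 kcal/mol apart, inside the margin.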